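What did the forecaster have to go on? It had two drawn reactants, `C[C:3](N)=[O:2]` and `[H]/N=[CH:7]/[NH:4]O`, one drawn product, `[H]/N=[CH:7]/[O:2][C:3](C)(N)[NH:4]O`, and the list of bonds that change. It had no geometry of the saddle point, no bond order and no energy.

The drawings themselves say this much. C3-N4 forms and O2-C7 forms, while N4-C7 breaks. C3-O2, drawn double in the amide, drops to a single bond in the product. The four reacting atoms C3, O2, C7 and N4 form a ring of four at the transition state, and the product side is one molecule.

How high should such a step stand? The forecaster reasoned that a four-centre exchange would be costly, since two bonds would have to be made and two loosened with poor orbital overlap. It reasoned further that the amide would have to give up its stabilisation as C3 turns tetrahedral, and that the product would recover none of it by conjugation. The forecaster thought C7 somewhat open to attack by oxygen and N4 a fair nucleophile toward C3, but it judged that neither effect would bring the barrier down to that of an ordinary addition. What of the geometry at C7? The forecaster expected both partial bonds there to be long and alike in length. It expected making and breaking at C7 to be about equal, and it concluded that the transition state would be central.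

What has to be known first is the ring itself. The calculation gives lengths of 1.61 Å for C3-N4 and 1.66 Å for O2-C7 and 1.68 Å for N4-C7 at the transition state.

Lengths alone say nothing on how much bonding is present, and a convention is needed for that: by bond order is meant the Wiberg bond order in the IAO basis, by charge the IAO charge, at B3LYP-D3(BJ)/def2-SVP on the data set's geometries. The calculation then gives a C3-N4 bond order of 0.74 at the transition state, an O2-C7 bond order of 0.60 and an N4-C7 bond order of 0.64. For the carbonyl bond it gives a C3-O2 bond order of 1.03. How do the two forming bonds compare in bond order? The bond order of O2-C7 at the transition state, 0.60, is smaller than that of C3-N4, 0.74. How much of its change has each bond made? On that, C3-N4 stands at 74% of its change in bond order at the transition state, and O2-C7 stands at 55% of its change in bond order. For the breaking bond, N4-C7 stands at 45% of its change in bond order. Setting it beside the new bond at N4: at the transition state, N4-C7 is less advanced than C3-N4. Over the ring, on average the three forming and breaking bonds stand at 58% of their change in bond order at the transition state.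

Where does the charge sit in the ring? The calculation gives a charge of 0.43 e on C3 and a charge of -0.52 e on O2. On the other partner's atoms it gives a charge of 0.23 e on C7 and a charge of -0.05 e on N4.

Now the energies, and before them their convention: energies are given in electronic energy at B3LYP-D3/TZVP in the gas phase, unless something else is named, and a barrier is counted from the separate reactants, each as the data set optimised it on its own. The energies are the RGD1 data set's own, at B3LYP-D3/TZVP; the set assigned the saddle point to this reaction with a trained classifier and reports no path followed from it at a DFT level; bond orders and charges are ours, at B3LYP-D3(BJ)/def2-SVP on the data set's geometries. For the forward step the calculation gives a barrier of 56.2 kcal/mol in electronic energy at B3LYP-D3/TZVP in the gas phase (above the separate reactants, each as the data set optimised it on its own). How do the two sides stand to each other? The calculation gives a reaction energy of 5.7 kcal/mol in electronic energy at B3LYP-D3/TZVP in the gas phase (between the molecules of the two sides, each as the data set optimised it on its own). For the way back it gives a reverse barrier of 50.5 kcal/mol in electronic energy at B3LYP-D3/TZVP in the gas phase (above the product as the data set optimised it on its own).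

That leaves the guesses, one at a time. On the height of the step, the blind forecast of 44.0 kcal/mol for the barrier in electronic energy at B3LYP-D3/TZVP in the gas phase (above the separate reactants, each as the data set optimised it on its own) came out 12.2 kcal/mol too low. On the forming bond at C7, the blind forecast of 1.90 Å for O2-C7 at the transition state came out 0.24 Å too long. On the breaking bond at C7, the forecast of 1.95 Å for N4-C7 came out 0.27 Å too long. On the character of the saddle point, the blind forecast that the transition state would be central holds: this is a central transition state.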